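What the forecaster could see were the structures and the bonds that change, and nothing of the calculation's numbers. The step as drawn is `C1COCCC1[C@@H]1[CH:5]=[C:8]([O:1][CH2:4][CH:7]=[CH2:3])C(/C(=N/OC/C=C/Cl)CC)=C(O)C1>>OC1C[C@H](C2CCOCC2)[C@@H:5]([CH2:3][CH:7]=[CH2:4])[C:8](=[O:1])C=1/C(CC)=N/OC/C=C/Cl`. As drawn, the step is a Claisen shift of an allyl enol ether.

In the reactant O1 stands on the ring carbon C8, and C8 is double-bonded to C5. O1 also carries a three-carbon allyl unit through C4, with C7 in the middle and C3 at the far terminus. The next ring carbon beyond C5 bears the tetrahydropyranyl group. In the product C3 is bonded to C5, O1 is a carbonyl oxygen on C8, and the terminal double bond lies between C7 and C4. Read from the drawings, C3-C5 forms and C4-O1 breaks. C8-C5 becomes a single bond, O1-C8 rises to a double bond, C7-C4 rises to a double bond, and C3-C7 falls to a single bond.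

The forecaster reasoned that the conjugated system running from C8 into the enol and the oxime-bearing carbon should stabilise the developing carbonyl. It argued that this should lower the barrier a little relative to the parent system. It expected the partial loss of the reactant's conjugation to work against this. It also expected the neighbouring tetrahydropyranyl group to hinder the approach of C3. The forecaster concluded that the barrier should lie a little below that of the unsubstituted rearrangement. For the geometry, it pictured carbon-oxygen cleavage running ahead of carbon-carbon formation. It expected C4-O1 to be clearly stretched at the transition state. It expected C3-C5 to remain long there because of the hindrance at C5.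

The neural network potential OrbMol v2 produced both geometries and energies. Throughout, gas-phase electronic energy is meant, counted from the minimum on the reactant side, save where noted.

The computed step has a barrier of 26.5 kcal/mol. The blind forecast of 27.0 kcal/mol for the barrier lay 0.5 kcal/mol too high. Between the two sides of the step stands a -27.6 kcal/mol reaction energy between the two end minima. The path was followed from a single starting conformer.

The geometry and bonding of the saddle point come next. The bond orders are of Wiberg's kind, from GFN2-xTB. Within the allyl unit, the saddle point carries a C7-C4 bond order of 1.34 in the transition state and a C3-C7 bond order of 1.56. Among O1, C8 and C5, the same structure has a C8-C5 bond order of 1.43 and an O1-C8 bond order of 1.31.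

The breaking bond shows a C4-O1 bond order of 0.50. The reactant has C4-O1 of length 1.43 Å at the path's start, and the saddle point has C4-O1 at 1.84 Å at the transition state. The guess of 1.98 Å for C4-O1 came out 0.14 Å too long.

The new bond shows a C3-C5 bond order of 0.33. The product has C3-C5 at 1.54 Å at the end of the path, and the saddle point has C3-C5 measuring 2.22 Å at the saddle. The forecast of 2.32 Å for C3-C5 lay 0.10 Å too long. The potential approximates ωB97M-V/def2-TZVPD. A shift fitted to DFT on like steps lowered the energy of the saddle point by three tenths of a kcal/mol.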